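Trust the drawings and check every later claim against them. `C[CH:2]=[O:12]` and `N[C:10](N)=[CH2:11]` open the first reaction. `O[CH2:8]O` and `C[C:1](N)=[O:9]` open the second reaction. Take the atoms one at a time, and start with the aldehyde of the first drawing. Its carbon C2 carries a methyl group and one hydrogen, and a double bond ties C2 to O12. The alkene beside it has two unlike ends: C10 bears two amino groups, C11 is a methylene end with two hydrogens, and the double bond runs between them. Now the other pair. The diol has one carbon, C8, which bears two hydroxyl groups and two hydrogens, and one of those hydrogens is named H8. The amide beside it has its carbon C1 bonded to a methyl group and to an amino group, with a double bond to O9.

What must happen to these atoms? The first reaction ends at `C[CH:2]1[O:12][CH2:11][C:10]1(N)N`. A sceptic reads that product bond by bond. C2-C10 forms. O12-C11 forms. C2-O12 drops to a single bond, and C10-C11 drops to a single bond. Walk round the product and the atoms C2, O12, C11 and C10 make a ring of four atoms, with the oxygen between C2 and C11. The methyl group and the hydrogen stay on C2, both amino groups stay on C10, and C11 stands in the ring as a methylene with its two hydrogens. Every hydrogen sits at the end on the atom that held it at the start. What is there now that was absent at the start is a ring of one oxygen and three carbons, and neither double bond of the starting drawings remains.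

The second reaction ends at `C[C:1](N)([OH:9])[CH:8](O)O`. Here too the product is read bond by bond. C8-C1 forms. H8-O9 forms. C8-H8 breaks, and C1-O9 drops to a single bond. H8 has left carbon for oxygen, which turns O9 into a hydroxyl group on C1. C1 now holds four neighbours: the methyl group, the amino group, O9 and C8. C8 keeps both its hydroxyl groups and its remaining hydrogen. No ring appears in this drawing: the new carbon-carbon bond links the diol carbon to the amide carbon in an open chain. What is there now that was absent at the start is that carbon-carbon bond and a third hydroxyl group, and the one double bond of the starting drawings is gone.

Lay the drawings next to each other and look for what is shared. In each, the carbon of a carbon-oxygen double bond gains a new carbon-carbon bond, and the oxygen of that double bond gains a new bond of its own. In each, four named atoms carry every change. The oxygen's new bond goes to a carbon in the first reaction and to a hydrogen in the second. One product is a ring and the other a chain. The groups differ as well, with an aldehyde and a diamino alkene on one side, an amide and a diol on the other, and a careful reader keeps all of these in view. The aldehyde and the alkene carry their hydrogens on the methyl group, on C2, on C11 and on the nitrogens. The diol and the amide carry theirs on C8, on the hydroxyl oxygens, on the methyl group and on the nitrogen. With those positions marked, one or more of the bonds that form or break in the second reaction end at a hydrogen atom, in the first reaction none does; both start from two molecules and end as one; the two are paired because their electronic barriers lie within 5.0 kcal/mol, their heavy atoms within three, they share no molecule and are not of one class.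

All barriers here stand at ωB97M-V/def2-TZVP on geometries from B3LYP-D3(BJ)/def2-SVP in the gas phase; each barrier is counted from the separated molecules. Temperature 298.15 K; zero-point and thermal terms from a frequency calculation at B3LYP-D3(BJ)/def2-SVP. Begin with the aldehyde and the alkene, the pair that closes a ring. The first reaction's barrier in kcal/mol: electronic energy 72.3; with zero-point energy 72.7; enthalpy 72.2; free energy (harmonic, 1 atm) 84.1; free energy (low modes after Grimme, 1 M) 82.3. For the second reaction, in kcal/mol: 77.3 in electronic energy, 74.8 with zero-point energy, 74.0 as an enthalpy, 87.3 as a free energy (harmonic, 1 atm), 85.1 as a free energy (low modes after Grimme, 1 M). At 298.15 K a move of the standard state from 1 atm to 1 M takes 1.9 kcal/mol (RT ln 24.46) off both free-energy barriers: two molecules become one saddle point in each reaction. Apart from the standard state, the last step moves the first reaction's barrier by +0.1 and the second's by -0.3 kcal/mol: the low modes' treatment after Grimme.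

In electronic energy the second reaction's barrier is the higher by 5.0 kcal/mol, in free energy (low modes after Grimme, 1 M) by 2.8 kcal/mol: the gap has shrunk by 2.2 kcal/mol. Zero-point energy changes the first reaction's barrier less the second's by +2.9, the step to enthalpy by +0.3, the step to free energy by -1.4 and the last step by +0.4 kcal/mol; a plus raises the first reaction's barrier against the second's. No other step moves the gap as far as zero-point energy does; among pairs of this kind (a hydrogen at the changing bonds in one reaction alone; both from two molecules to one) chosen as this one is, computed alike, in which one step leads at all, it is that step in 57 of every 100; zero-point energy and the step to free energy pull against each other. Adding zero-point energy moves the second reaction's barrier by -2.5 and the first reaction's by +0.4 kcal/mol: the second reaction's step is the lower.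

Back in the second drawing, C8-H8 breaks at the diol carbon, the carbon that bears both hydroxyl groups. The drawings show ten bonds to hydrogen at the start of the first reaction and nine at the start of the second. The first reaction has ten modes above 2,500 cm-1 in the two separate molecules and ten at the saddle point; the second has nine and eight; in both the first count equals the number of bonds to hydrogen atoms; C8-H8, the one bond to hydrogen that breaks in the second reaction, stands beside one such mode that is missing at its saddle point; the first reaction has no bond to hydrogen that breaks and keeps every such mode. Of the two zero-point steps the modes above 2,500 cm-1 give -0.4 in the first reaction and -4.9 kcal/mol in the second, the lower in the second reaction; all other modes together give +0.8 in the first and +2.4 kcal/mol in the second. The zero-point step is the lower where a hydrogen is among the atoms whose bonds form or break, as in 67 of 100 pairs of this kind; here every pair of the kind is counted, whichever step leads, and only the two zero-point steps are compared. Stretches of bonds to hydrogen make up the modes above 2,500 cm-1; the second reaction's saddle point has one such stretch fewer than the two separate molecules, that of the bond to hydrogen that breaks, and that stretch's zero-point energy comes off the barrier; all other modes together close again 1.6 kcal/mol of the gap of 4.5 kcal/mol that the modes above 2,500 cm-1 put between the two zero-point steps.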